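Student: When someone quotes "the barrier" of this cycloaddition, which number do they mean?

Tutor: Start with the structures as drawn. The diene `[CH2:7]=[CH:9]/[CH:8]=[CH:4]/Cl` carries a chlorine on its terminal carbon C4, while the other terminus, C7, is a plain methylene end. In `O=C1C=CC(=O)[C:6](F)=[CH:3]1` the reacting double bond joins C3, which bears a hydrogen, and C6, which bears the fluorine, and each of these two carbons has a carbonyl group as its neighbour. Two bonds form, C7-C6 and C4-C3. C9-C8 rises to a double bond, and C6-C3 drops to a single bond. The reacting atoms make a ring of six at the endo transition state, and the product is `O=C1C=CC(=O)[C@]2(F)CC=C[C@H](Cl)[C@H]12`.

From the structures alone, the forecaster reasoned that the two carbonyl groups and the fluorine should make the quinone a willing partner. It thought that the chlorine would neither help nor hurt much electronically. It expected the chlorine at a forming bond and the turning of the diene into its cis form to cost something on top. For the reaction energy, the forecaster reasoned that two pi bonds would be traded for two sigma bonds, and it thought that lost conjugation in the quinone ring would temper the release.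

Now a convention is needed: what follows is electronic energy at ωB97M-V/def2-TZVP on geometries from B3LYP-D3(BJ)/def2-SVP in the gas phase wherever nothing else is named, with each barrier counted from the separated molecules. On that footing the saddle point comes with a barrier of 16.5 kcal/mol in electronic energy above the separated molecules at ωB97M-V/def2-TZVP//B3LYP-D3(BJ)/def2-SVP in the gas phase. The blind forecast of 17.0 kcal/mol for the barrier in electronic energy above the separated molecules at ωB97M-V/def2-TZVP//B3LYP-D3(BJ)/def2-SVP in the gas phase was 0.5 kcal/mol too high, which counts as a hit. As to the energy of the whole step, the blind forecast of -32.0 kcal/mol for the reaction energy in electronic energy between the separate, relaxed molecules of the two sides at ωB97M-V/def2-TZVP//B3LYP-D3(BJ)/def2-SVP in the gas phase was 12.6 kcal/mol too high.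

That is one answer, and the same saddle point has others. With the vibrations' lowest levels included, going from electronic energy to electronic energy with zero-point energy at B3LYP-D3(BJ)/def2-SVP in the gas phase raises the barrier, counted from the separated molecules, by 1.6 kcal/mol. One kind further on, going from electronic energy to enthalpy at B3LYP-D3(BJ)/def2-SVP in the gas phase moves the barrier, counted from the separated molecules, by 0.7 kcal/mol, which counts as about the same. The next kind is another matter: going from electronic energy to free energy (harmonic, 1 atm) at B3LYP-D3(BJ)/def2-SVP in the gas phase raises the barrier, counted from the separated molecules, by 15.7 kcal/mol.

Soft vibrations can be handled differently. In the treatment after Grimme, the entropy of each vibration lies between that of a harmonic oscillator and that of a free rotor, closer to the rotor the softer the vibration is, while zero-point energy and enthalpy stay harmonic. Treated this way, the step has a barrier of 32.6 kcal/mol in free energy (low modes after Grimme, 1 atm) above the separated molecules at ωB97M-V/def2-TZVP//B3LYP-D3(BJ)/def2-SVP in the gas phase.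

The standard state remains. With the harmonic treatment the calculation yields a barrier of 30.4 kcal/mol in free energy (harmonic, 1 M) above the separated molecules at ωB97M-V/def2-TZVP//B3LYP-D3(BJ)/def2-SVP in the gas phase.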